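Which groups sit on the reacting atoms of `COC/[C:8](C)=[S+:9]/[O-:5].FC(F)(F)[C:1]#[C:2]C(F)(F)F>>COC[C@@:8]1(C)[S:9][O:5][C:2](C(F)(F)F)=[C:1]1C(F)(F)F`? On the left, C8 carries a methyl group and a methoxymethyl group and is double-bonded to S9. S9 carries the formal positive charge and is bonded to O5, which carries the formal negative charge. C1 and C2 are the two carbons of the triple bond, and each of them bears a trifluoromethyl group.

The step drawn here, read from left to right, is a 1,3-dipolar cycloaddition of a sulfine (a thiocarbonyl oxide) to an alkyne.

What changes between the two sides? On the right, C8 is joined to C1 and O5 is joined to C2, so a ring of five atoms closes through C8, S9, O5, C2 and C1. C8-C1 and O5-C2 are the new bonds. C8-S9 drops to a single bond, and C1-C2 drops to a double bond.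

Where does the geometry of the step come from? The saddle point and the minima on both sides were optimised at B3LYP-D3(BJ)/def2-SVP, and at that saddle point the reacting atoms form a ring of five atoms. Every other level here is a single point on those geometries.

How high is the barrier, and how far does the number differ from level to level? Unless something else is named, an energy here is an electronic energy at B3LYP-D3(BJ)/def2-SVP in the gas phase, and a barrier is counted from the separated molecules. For this step the calculation gives a barrier in electronic energy above the separated molecules at B3LYP-D3(BJ)/def2-SVP in the gas phase that comes to 4.1 kcal/mol. The single points begin with a barrier in electronic energy above the separated molecules at ωB97X-D/def2-SVP//B3LYP-D3(BJ)/def2-SVP in the gas phase that comes to 8.7 kcal/mol. Next comes a barrier in electronic energy above the separated molecules at ωB97X-D/def2-TZVP//B3LYP-D3(BJ)/def2-SVP in the gas phase that comes to 19.9 kcal/mol. The third single point brings a barrier in electronic energy above the separated molecules at ωB97X-D/6-311+G(d,p)//B3LYP-D3(BJ)/def2-SVP in the gas phase that comes to 12.2 kcal/mol.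

What energy separates the two sides of the step? The calculation arrives at a reaction energy in electronic energy between the separate, relaxed molecules of the two sides at B3LYP-D3(BJ)/def2-SVP in the gas phase that comes to -69.7 kcal/mol. The single points begin with a reaction energy in electronic energy between the separate, relaxed molecules of the two sides at ωB97X-D/def2-SVP//B3LYP-D3(BJ)/def2-SVP in the gas phase that comes to -73.9 kcal/mol. Next comes a reaction energy in electronic energy between the separate, relaxed molecules of the two sides at ωB97X-D/def2-TZVP//B3LYP-D3(BJ)/def2-SVP in the gas phase that comes to -51.8 kcal/mol. The third single point brings a reaction energy in electronic energy between the separate, relaxed molecules of the two sides at ωB97X-D/6-311+G(d,p)//B3LYP-D3(BJ)/def2-SVP in the gas phase that comes to -64.0 kcal/mol.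

How far does each single-point barrier stand from the barrier at the level of the geometry? In electronic energy in the gas phase, the change from B3LYP-D3(BJ)/def2-SVP to ωB97X-D/def2-SVP//B3LYP-D3(BJ)/def2-SVP raises the barrier, counted from the separated molecules, by 4.6 kcal/mol. Taking the next single point, in electronic energy in the gas phase, the change from B3LYP-D3(BJ)/def2-SVP to ωB97X-D/def2-TZVP//B3LYP-D3(BJ)/def2-SVP raises the barrier, counted from the separated molecules, by 15.8 kcal/mol. And for the third, in electronic energy in the gas phase, the change from B3LYP-D3(BJ)/def2-SVP to ωB97X-D/6-311+G(d,p)//B3LYP-D3(BJ)/def2-SVP raises the barrier, counted from the separated molecules, by 8.2 kcal/mol.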